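A: Look at what sits on the reacting atoms in `C[C:3](=[CH2:2])[CH2:1][O:7][S@:4](=O)c1cccc([N+](=O)[O-])c1>>C[C:3]([CH2:2][S:4](=O)(c1cccc([N+](=O)[O-])c1)=[O:7])=[CH2:1]`. C1 is a methylene carbon bonded to O7, and O7 is bonded to S4. S4 carries a second oxygen and a benzene ring with a nitro group. C3 carries a methyl group, and C2 is the methylene end of the double bond.

B: Which bonds have to change?

A: C2-S4 forms and C1-O7 breaks. C3-C1 rises to a double bond, and C2-C3 drops to a single bond. O7-S4 gains double-bond character. At the transition state, the reacting atoms form a ring of five atoms. The step drawn here, read from left to right, is a [2,3] rearrangement of an allyl sulfinate to an allyl sulfone.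

B: How high is the climb to that saddle point? Which number do we mean by the barrier, and where does the count start?

A: Begin with the bare energy. What follows is electronic energy at ωB97M-V/def2-TZVP on geometries from B3LYP-D3(BJ)/def2-SVP in the gas phase, with each barrier counted from the reactant at its lowest located minimum, wherever nothing else is named. The calculation finds a barrier of 37.5 kcal/mol in electronic energy above the reactant at its lowest located minimum at ωB97M-V/def2-TZVP//B3LYP-D3(BJ)/def2-SVP in the gas phase.

B: Now add the zero-point term.

A: With that term, the step has a barrier of 36.1 kcal/mol in electronic energy with zero-point energy above the reactant at its lowest located minimum at ωB97M-V/def2-TZVP//B3LYP-D3(BJ)/def2-SVP in the gas phase.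

B: And what is the enthalpy of activation?

A: It is the heat taken up at constant pressure in passing from the reactant to the saddle point. Here the step shows a barrier of 36.1 kcal/mol in enthalpy above the reactant at its lowest located minimum at ωB97M-V/def2-TZVP//B3LYP-D3(BJ)/def2-SVP in the gas phase.

B: What about free energy?

A: The computed value is a barrier of 35.7 kcal/mol in free energy (harmonic, 1 atm) above the reactant at its lowest located minimum at ωB97M-V/def2-TZVP//B3LYP-D3(BJ)/def2-SVP in the gas phase. Going from electronic energy to free energy (harmonic, 1 atm) at B3LYP-D3(BJ)/def2-SVP in the gas phase lowers the barrier, counted from the reactant at its lowest located minimum, by 1.8 kcal/mol.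

B: How are the low modes treated?

A: Handled after Grimme, they give a barrier of 35.9 kcal/mol in free energy (low modes after Grimme, 1 atm) above the reactant at its lowest located minimum at ωB97M-V/def2-TZVP//B3LYP-D3(BJ)/def2-SVP in the gas phase.

B: Then the standard state.

A: In the harmonic treatment, the step has a barrier of 35.7 kcal/mol in free energy (harmonic, 1 M) above the reactant at its lowest located minimum at ωB97M-V/def2-TZVP//B3LYP-D3(BJ)/def2-SVP in the gas phase. With the Grimme treatment, it has a barrier of 35.9 kcal/mol in free energy (low modes after Grimme, 1 M) above the reactant at its lowest located minimum at ωB97M-V/def2-TZVP//B3LYP-D3(BJ)/def2-SVP in the gas phase.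

B: Does the path offer another starting point?

A: Yes, its reactant end is a minimum of its own. Counted from there, the step shows a barrier of 36.5 kcal/mol in electronic energy above the minimum at the reactant end of the path at ωB97M-V/def2-TZVP//B3LYP-D3(BJ)/def2-SVP in the gas phase.

B: Where does the step lead?

A: The sulfone stands at the far end of the path. The step has a reaction energy that comes to 3.7 kcal/mol in electronic energy between the minima at the two ends of the path at B3LYP-D3(BJ)/def2-SVP in the gas phase. The step has a reaction energy that comes to -10.1 kcal/mol in electronic energy between the minima at the two ends of the path at ωB97M-V/def2-TZVP//B3LYP-D3(BJ)/def2-SVP in the gas phase.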